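`[N-:2]=[N+:1]=[O:6].CC(C)C[CH:7]=[C:8](C)C`

The bonds to be made and broken lie among the labelled atoms N2, N1, O6, C7 and C8 of this reaction: `[N-:2]=[N+:1]=[O:6].CC(C)C[CH:7]=[C:8](C)C>>CC(C)C[C@@H:7]1[N:2]=[N:1][O:6][C:8]1(C)C`. As drawn, from left to right, this step is a 1,3-dipolar cycloaddition of nitrous oxide to an alkene. The left side holds two molecules. Nitrous oxide is an open chain of three atoms with N1 in the middle, drawn with a double bond from N1 to each end, a negative formal charge on the terminal nitrogen N2 and a positive formal charge on N1. Its partner is an open-chain alkene of eight carbons, whose double bond joins C7 and C8. C7 carries one hydrogen and an isobutyl group; C8 carries two methyl groups. The right side holds one molecule, a ring of five atoms, running C7, N2, N1, O6, C8 and back to C7. Two bonds form. O6-C8 joins the oxygen of nitrous oxide to the carbon with the two methyl groups, and N2-C7 joins the terminal nitrogen to the carbon with the hydrogen. O6-N1 drops to a single bond, and C8-C7 drops to a single bond; as drawn, no bond breaks outright. The formal charges on N2 and N1 are absent from the product. C7 is a stereocentre there, drawn in one configuration. For both reaction energies the reactant side's energy is taken off the product side's: a difference between the separate, relaxed molecules of the two sides; geometries, harmonic frequencies and energies are all computed at B3LYP-D3(BJ)/def2-SVP in the gas phase; throughout this class two molecules become one; free energies are for ideal gases at 298.15 K, each species at 1 atm. For this step the calculation gives a reaction energy of -9.4 kcal/mol in electronic energy and of 5.4 kcal/mol in free energy: its correction is +14.8 kcal/mol. The entropy term alone comes to +13.0 kcal/mol: the product is one molecule where two moved and turned freely, and that motion is now vibration; the rest of the correction, +1.8 kcal/mol, is zero-point energy and thermal enthalpy. For the 22,021 computed steps of whatever class in which two molecules become one, the largest with 28 non-hydrogen atoms, +18.1 kcal/mol is the median correction, and from +16.1 kcal/mol to +19.7 kcal/mol lie four in five; without a class to go by, the estimate is the electronic reaction energy plus 18.1 kcal/mol, give or take 2.0 kcal/mol. The margin is too narrow for some kinds of joining, though, whose correction is only about 15 kcal/mol. Set apart as this class, 152 counted steps show a median correction of +14.3 kcal/mol, with +13.6 kcal/mol to +15.3 kcal/mol for four in five; this step's own correction lies inside that range. Knowing the class sharpens the estimate: add 14.3 kcal/mol to the electronic reaction energy of a further step to reach the one in free energy, margin 1.0 kcal/mol, that range's farthest reach from its median; it is the correction's spread that the margin measures: how accurate the reaction energy is at this level is another matter. Worked on this step, the rule by the count of molecules gives 8.7 kcal/mol; computed: 5.4 kcal/mol; 3.3 kcal/mol apart, outside the count's margin of 2.0 kcal/mol. With the class's median instead, -9.4 kcal/mol plus 14.3 kcal/mol makes 4.9 kcal/mol, 0.5 kcal/mol away from the computed 5.4 kcal/mol, inside the class's margin of 1.0 kcal/mol; the nearer estimate is the class's.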